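`C/[C:4](=[C:3](\O)[C:6](=O)O)[NH2:9]`

Four atoms carry the change: C3, C4, C6 and N9, and at the saddle point these reacting atoms form a ring of four. The starting molecule is `C/C(N)=C(\O)C(=O)O`, with labels `C/[C:4](=[C:3](\O)[C:6](=O)O)[NH2:9]`. In it C4 bears a methyl group and the amino nitrogen N9, while C3 bears a hydroxyl group and the carboxyl carbon C6. C3 and C4 are joined by a double bond.

What has to happen to reach `C[C:4]#[C:3]O` and `[NH2:9][C:6](=O)O`? The bond C6-N9 forms. The bond C6-C3 breaks, and C4-N9 breaks as well. The carboxyl group and the amino group leave as one molecule, and the drawn double bond of C3-C4 becomes a triple bond in the fragment that keeps the methyl and the hydroxyl group.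

On which structures do the energies stand? The saddle point and the minima on both sides of it were optimised once, at the geometry's own level, and every other level is a single point on those structures. For what comes next, the level is B3LYP-D3(BJ)/def2-SVP in the gas phase and the energies are given in electronic energy, unless something else is named; a barrier is counted from the minimum at the reactant end of the path.

How high is the barrier at the geometry's own level? The search for the saddle point yields a 95.9 kcal/mol barrier in electronic energy above the minimum at the reactant end of the path at B3LYP-D3(BJ)/def2-SVP in the gas phase.

What do the other three levels give for the same climb? Without the dispersion term in the name, the result is a 95.9 kcal/mol barrier in electronic energy above the minimum at the reactant end of the path at B3LYP/def2-SVP//B3LYP-D3(BJ)/def2-SVP in the gas phase. Next in the row stands a 96.1 kcal/mol barrier in electronic energy above the minimum at the reactant end of the path at M06-2X/def2-TZVP//B3LYP-D3(BJ)/def2-SVP in the gas phase. The remaining level gives a 94.5 kcal/mol barrier in electronic energy above the minimum at the reactant end of the path at ωB97M-V/def2-TZVP//B3LYP-D3(BJ)/def2-SVP in the gas phase.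

How does the energy of the two fragments stand against that of the starting molecule? At the geometry's own level the calculation finds a reaction energy in electronic energy between the minima at the two ends of the path at B3LYP-D3(BJ)/def2-SVP in the gas phase that comes to 41.3 kcal/mol. The single points come in the same order of levels, beginning with a reaction energy in electronic energy between the minima at the two ends of the path at B3LYP/def2-SVP//B3LYP-D3(BJ)/def2-SVP in the gas phase that comes to 39.3 kcal/mol. Then there is a reaction energy in electronic energy between the minima at the two ends of the path at M06-2X/def2-TZVP//B3LYP-D3(BJ)/def2-SVP in the gas phase that comes to 36.0 kcal/mol. The row closes with a reaction energy in electronic energy between the minima at the two ends of the path at ωB97M-V/def2-TZVP//B3LYP-D3(BJ)/def2-SVP in the gas phase that comes to 38.9 kcal/mol.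

How do the barriers of the three single-point levels stand against that of the geometry's own level? Set against B3LYP-D3(BJ)/def2-SVP, B3LYP/def2-SVP//B3LYP-D3(BJ)/def2-SVP moves the barrier, counted from the minimum at the reactant end of the path, by 0.1 kcal/mol, which counts as about the same, both in electronic energy in the gas phase. Set against B3LYP-D3(BJ)/def2-SVP, M06-2X/def2-TZVP//B3LYP-D3(BJ)/def2-SVP moves the barrier, counted from the minimum at the reactant end of the path, by 0.2 kcal/mol, which counts as about the same, both in electronic energy in the gas phase. Set against B3LYP-D3(BJ)/def2-SVP, ωB97M-V/def2-TZVP//B3LYP-D3(BJ)/def2-SVP lowers the barrier, counted from the minimum at the reactant end of the path, by 1.4 kcal/mol, both in electronic energy in the gas phase.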